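`FC(F)(F)[C:7]([CH:8]=[CH2:3])=[CH2:5].C/[CH:9]=[CH:4]/C#N`

Let us start with what is drawn on the board. The diene is `[CH2:3]=[CH:8][C:7](=[CH2:5])C(F)(F)F`, and its trifluoromethyl group sits on C7, an inner carbon, next to the terminus C5. The other terminus, C3, hangs on the unsubstituted C8. The partner is a trans alkene, C4 and C9, with a methyl group on C9. What we change is the group on C4, an atom that itself receives a new bond: the cyano group in `C/[CH:9]=[CH:4]/C#N`, the nitro group in `C/[CH:9]=[CH:4]/[N+](=O)[O-]`. In both cases C3-C4 forms and C5-C9 forms, and a cyclohexene results. For the cyano member the whole step is `FC(F)(F)[C:7]([CH:8]=[CH2:3])=[CH2:5].C/[CH:9]=[CH:4]/C#N>>C[C@H:9]1[CH2:5][C:7](C(F)(F)F)=[CH:8][CH2:3][C@@H:4]1C#N`. Both saddle points are exo, with the reacting atoms in a ring of six.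

Before any number, we recall what a forecaster who saw only the structures said. The forecaster reasoned that the trifluoromethyl group pulls density out of the diene, so that the reaction should depend on how low the empty orbital of the alkene lies. It reasoned that the nitro group would pull harder than the cyano group and would polarize the double bond more strongly. The nitro member was therefore expected to have the lower barrier. The forecaster thought that a diene of poor nucleophilicity would profit less from the stronger pull, so that the gap should stay moderate.

We need a convention for the energies: what follows is electronic energy at ωB97M-V/def2-TZVP on geometries from B3LYP-D3(BJ)/def2-SVP in the gas phase wherever nothing else is named, with each barrier counted from the separated molecules. The blind forecast that the nitro member would have the lower barrier holds: the barrier in electronic energy above the separated molecules at ωB97M-V/def2-TZVP//B3LYP-D3(BJ)/def2-SVP in the gas phase for the nitro member, 16.0 kcal/mol, is lower than that for the cyano member, 19.0 kcal/mol. From one member to the other, the barrier in electronic energy above the separated molecules at ωB97M-V/def2-TZVP//B3LYP-D3(BJ)/def2-SVP in the gas phase of the cyano member lies 3.0 kcal/mol above that of the nitro member. On the size of that difference, the blind forecast of 4.0 kcal/mol for the gap by which the nitro member would lie below the other, both barriers taken in electronic energy above the separated molecules at ωB97M-V/def2-TZVP//B3LYP-D3(BJ)/def2-SVP in the gas phase, came out 1.0 kcal/mol too large, which counts as a hit.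

Now we look at the two saddle points themselves. A word on terms: by bond order is meant the Wiberg bond order in the IAO basis, by charge the IAO charge, at B3LYP-D3(BJ)/def2-SVP. As for where each saddle point lies along its path, the transition state is early in both members. Going round the ring of reacting atoms, the calculation finds that the two members are about the same in the mean share of their change in bond order that the two forming bonds have made, the charge on C3, the charge on C5, the charge on C9 and the synchronicity, all at the transition state. The atom left out of that list is C4, the one that carries the varied group, and there the charge on C4 at the transition state of the cyano member, -0.19 e, is more negative than that at the transition state of the nitro member, -0.11 e.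

Next we ask where each step ends. For the two cyclohexenes, the reaction energy in electronic energy between the separate, relaxed molecules of the two sides at ωB97M-V/def2-TZVP//B3LYP-D3(BJ)/def2-SVP in the gas phase for the cyano member, -48.7 kcal/mol, is higher than that for the nitro member, -51.8 kcal/mol.

One more line for the board, the same two barriers at the level of the geometries: the barrier in electronic energy above the separated molecules at B3LYP-D3(BJ)/def2-SVP in the gas phase for the nitro member, 8.7 kcal/mol, is lower than that for the cyano member, 12.3 kcal/mol.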